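`Cl[C:9]#[N+:5][N-:3]c1ccccc1.O=C[CH:4]=[CH2:1]`

Chlorine sits on C9, a phenyl ring sits on N3, and a formyl group sits on C4 in the reaction as drawn: `Cl[C:9]#[N+:5][N-:3]c1ccccc1.O=C[CH:4]=[CH2:1]>>O=C[C@@H:4]1[N:3](c2ccccc2)[N:5]=[C:9](Cl)[CH2:1]1`. C1, next to C4, is the methylene end of the alkene. The left partner is a chain of three atoms, C9, N5 and N3, with a carbon-nitrogen triple bond in it, a formal plus charge on N5 and a formal minus charge on N3.

Which atoms become joined? The product is a five-membered ring of C4, N3, N5, C9 and C1. Reading round it, C9-C1 forms and N3-C4 forms, so each end of the chain meets one carbon of the alkene: the chlorine-bearing carbon meets the methylene end, and the phenyl-bearing nitrogen meets the formyl-bearing carbon.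

What happens to the alkene? C1-C4 drops to a single bond. That bond is a side of the new ring. C1 ends as a ring methylene, and C4 ends with four different neighbours: hydrogen, the formyl carbon, C1 and N3. It is the one stereocentre of the product.

What happens to the chain? C9 has chlorine and N5 as neighbours in the reactant, and chlorine, N5 and C1 in the product. N3 has the phenyl ring and N5 as neighbours in the reactant, and the phenyl ring, N5 and C4 in the product. The triple bond of the chain is a carbon-nitrogen double bond in the product, and the formal charges are gone: the product is drawn neutral.

Does anything leave or move? Every atom of both partners is in the product, and no hydrogen changes its place. Chlorine stays on C9, the phenyl ring on N3 and the formyl group on C4, so the phenyl ring and the formyl group stand on neighbouring ring atoms.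

What shape does the saddle point take? At the transition state the formyl group is s-trans to the reacting C1-C4 double bond in the calculation.

Each number in a solvent rests on single points at the gas-phase geometries, in electronic energy at B3LYP-D3(BJ)/def2-SVP, and is set against the gas phase; the barrier is counted from the complex of the two partners; up to 0.5 kcal/mol counts as about the same.

For this step the calculation finds a barrier of 1.5 kcal/mol in the gas phase.

None of the four media moves the barrier by more than 0.5 kcal/mol: acetonitrile down 0.1 in the conductor-like model and down 0.1 in SMD, toluene 0.0 and down 0.1: all four count as about the same as in the gas phase.

By charge is meant the IAO charge.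

The labelled atoms are C9, N5 and N3 of the chain and C4 and C1 of the alkene, and at them C9-C1 and N3-C4 form while C1-C4 drops to a single bond.

Signs aside, the labelled atoms bear about as much charge at the transition state as at the reactant end of the path: within 0.10 e.

Take the 8,461 steps computed alike whose labelled atoms bear about as much charge, signs aside, at the transition state, within 0.10 e: in every 100 of them acetonitrile in the conductor-like model lowers the barrier in 54, leaves it about the same in 33 and raises it in 13; this step is among the 33 with about the same barrier; in SMD acetonitrile leaves this step's barrier about the same.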